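At the reactant end of the path, before any bond has started to change, the reaction stands as drawn: `C[C:9](C(=[OH+])[C:1](F)=[CH2:4])=[CH2:6]>>C[C+:9]1C(O)=[C:1](F)[CH2:4][CH2:6]1`. The step drawn here, read from left to right, is a Nazarov cyclisation. The reactant, `[CH2:6]=[C:9](C)C(=[OH+])[C:1](=[CH2:4])F`, is an open-chain cation: a ketone protonated at oxygen, with the formal positive charge drawn on that oxygen. The carbonyl carbon carries no label and stands in the middle of a chain of five carbons. On one side of it lies C9, which bears a methyl group and is double-bonded to the methylene end C6. On the other side lies C1, which bears a fluorine atom and is double-bonded to the methylene end C4. The protonated carbonyl group therefore links two alkene units. The reacting ends, C4 and C6, each carry two hydrogens and no other group. The methyl group and the fluorine atom stand on the inner alkene carbons, one bond away from these ends, and the carbonyl carbon is bonded to both inner carbons.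

The bond changes can be read from the two drawings. A new carbon-carbon bond, C6-C4, forms between the two methylene ends. C6-C9 drops to a single bond. C1-C4 drops to a single bond. No bond on the list of changes breaks, and no hydrogen moves from one atom to another: the proton on oxygen remains there as the hydrogen of a hydroxyl group.

The product, `C[C+:9]1[CH2:6][CH2:4][C:1](F)=C1O`, is a cyclic cation. Its ring has five carbons: C9, the oxygen-bearing carbon, C1, C4 and C6. C4 and C6 are now neighbouring methylene groups. The carbon-oxygen bond, drawn double in the reactant, is drawn single in the product. The oxygen-bearing carbon now has a double bond to C1, which still carries the fluorine atom, and this part of the ring is drawn as a fluorinated enol. The formal positive charge is drawn on C9, which still carries the methyl group and sits in the ring beside the oxygen-bearing carbon.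

How far a bond has come means the share that it has made of its change in Wiberg bond order between the path's two ends; energies are electronic, at B3LYP-D3(BJ)/def2-SVP, in the gas phase, counted from the minimum at the reactant end of the path. 14.4 kcal/mol is the barrier, -20.2 kcal/mol the reaction energy. The saddle point in numbers: C6-C4 2.26 Å (bond order 0.38). There the forming bond has come 35% of its way; in its class, 134 steps computed alike, the median is 40% and eight of ten lie between 33% and 50%: this step lies inside that span. Halved at the median of their reaction energies, -5.8 kcal/mol, these steps show a median of 36% at the saddle points of the half with the lower reaction energies and of 46% in the other half: in this class the bonds have come less far at the saddle points of the steps with the lower reaction energies; this step is of the half with the lower reaction energies. Three classes computed alike, in the order of their median reaction energies, each with that median and with the median of how far the bonds have come at its saddle points: 143 steps of the kind a reduction of a carbonyl group by a borane (hydride from boron to carbon): -41.0 kcal/mol, 31%; 1,479 steps of the kind a 1,3-dipolar cycloaddition of a nitrile oxide to an alkene: -34.6 kcal/mol, 26%; this step's own class, 134 steps: -5.8 kcal/mol, 40%. In this step's class the bonds have come within 10 points of the class's median in eight of ten or more of the steps: so much to allow for on a next step of the class; less far the lower that next step's reaction energy. At the more reliable ωB97M-V/def2-TZVP the median reaction energy for the 1,3-dipolar cycloaddition of a nitrile oxide to an alkene would be about -45 kcal/mol in place of -34.6 kcal/mol.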